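One drawing is all there is to start from: `Clc1ccc([C:6]([C:2]2=[C:1]([CH3:3])CCC2)=[O:9])cc1>>Clc1ccc(/[C:6](=[C:2]2\CCC[C:1]2=[CH2:3])[OH:9])cc1`. The forecaster pictured H3 crossing from C3 to O9 in one cyclic motion, with the double bonds shifting along the chain. The step drawn here, read from left to right, is a [1,5] sigmatropic shift of hydrogen from a methyl group, cis to the carbonyl group, to the oxygen of an enone or enal, giving a dienol.

What does the drawing itself settle? C3 is the methyl carbon on C1, and C1 is doubly bonded to C2 in a five-membered ring. C2 carries the carbonyl carbon C6, which bears O9 and a chlorophenyl group. H3-C3 breaks and H3-O9 forms. C3-C1 and C2-C6 each rise to a double bond, while C1-C2 and C6-O9 each drop to a single bond.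

What would such a change cost, and where on the path would the saddle point lie? The forecaster reasoned that no catalyst or acid was at hand to assist, so the barrier should match uncatalysed thermal hydrogen shifts in dienes. It reasoned that oxygen as the receiving atom should bring that cost down somewhat. The forecaster argued that trading a carbonyl for an enol should make the step endothermic. It reasoned that turning an endocyclic double bond into an exocyclic one should add to that. The forecaster concluded that the transition state should be late and displaced toward the product. A late transition state should have a long bond from H3 to C3 and an already short bond from H3 to O9. The forecaster guessed a figure for the barrier and for each of the two lengths.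

Before any of this can be tested, one thing has to be known: does a single saddle point connect the two ends? The path runs in one stage, through a structure with a single imaginary frequency of 1789i cm-1.

Which energy is under discussion has to be fixed next. The setting, unless another is named: electronic energy, B3LYP-D3(BJ)/def2-TZVP//B3LYP-D3(BJ)/def2-SVP, the gas phase, with a barrier measured from the reactant at its lowest located minimum. How much does the height depend on the method chosen? Level after level on the same structures (the saddle point and the minima on both sides, from B3LYP-D3(BJ)/def2-SVP), the barrier in electronic energy above the reactant at its lowest located minimum in the gas phase reads 28.2 kcal/mol at B3LYP-D3(BJ)/def2-SVP, 31.8 kcal/mol at B3LYP/6-31G(d), 32.0 kcal/mol at B3LYP-D3(BJ)/6-31G(d), 31.9 kcal/mol at ωB97M-V/def2-TZVP and 30.0 kcal/mol at B3LYP-D3(BJ)/def2-TZVP. The blind forecast of 41.0 kcal/mol for the barrier in electronic energy above the reactant at its lowest located minimum at B3LYP-D3(BJ)/def2-TZVP//B3LYP-D3(BJ)/def2-SVP in the gas phase turned out 11.0 kcal/mol too high.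

A barrier leaves open where the product stands. For the step as a whole, the calculation arrives at a 12.6 kcal/mol reaction energy at B3LYP-D3(BJ)/def2-TZVP//B3LYP-D3(BJ)/def2-SVP in the gas phase, in electronic energy, between the reactant and the product, each at its lowest located minimum.

Now the geometry. What does the bond that has to break start from? The calculation has H3-C3 measuring 1.10 Å at the reactant end of the path. How does it look at the saddle point? The optimised structure has H3-C3 measuring 1.39 Å at the transition state. The forecast of 1.42 Å for H3-C3 turned out 0.03 Å too long, which counts as a hit.

What length does the new bond reach in the finished enol? The computed structure has H3-O9 measuring 0.97 Å at the product end of the path. And at the saddle point? Here the geometry shows H3-O9 measuring 1.25 Å at the transition state. The forecast of 1.24 Å for H3-O9 turned out 0.01 Å too short, which counts as a hit.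

Lengths say where atoms sit and leave open how much bonding has changed. By bond order is meant the Wiberg bond order in the IAO basis, by charge the IAO charge, at B3LYP-D3(BJ)/def2-SVP. Along the chain, the calculation arrives at a bond order of 1.36 for C3-C1 at the transition state and a bond order of 1.33 for C2-C6. Beside these stand a bond order of 1.36 for C1-C2 and a bond order of 1.37 for C6-O9.

Does charge travel with the hydrogen? That takes two points of the path for each atom. The migrating atom appears as H3 with a charge of 0.15 e at the reactant end of the path and H3 with a charge of 0.27 e at the transition state. The carbon it leaves appears as C3 with a charge of -0.40 e at the reactant end of the path and C3 with a charge of -0.46 e at the transition state. The oxygen that receives it appears as O9 with a charge of -0.43 e at the reactant end of the path and O9 with a charge of -0.44 e at the transition state.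

Which of the two bonds to hydrogen carries the motion across the saddle point? Of the stretching of the two forming and breaking bonds in the imaginary mode, H3-O9 makes up 55%.

What remains is how far the step has come at the saddle point. The two bonds to H3 show a bond order of 0.42 for H3-O9 at the transition state and a bond order of 0.43 for H3-C3. Measured against their end values, H3-O9 has covered 51% of the way to its product bond order, and H3-C3 has covered 56% of the way to its product bond order. H3-C3 and H3-O9 are about equally far along at the transition state. The two forming and breaking bonds have made 53% of their change in bond order on average at the transition state. The blind forecast that the transition state would be late does not hold: the transition state is central.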